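Question: how does the cycloaddition `O=[C:3]=[CH:6]F.C[C:5]1=[CH:8]C1>>C[C@:5]12C[C@H:8]1[C@H:6](F)[C:3]2=O` run along its path, where does its transition state lie, and how high is the barrier?

Start with the drawn structures. In `O=[C:3]=[CH:6]F` the carbon C3 carries the oxygen by a double bond and is joined by a second double bond to C6, which bears a fluorine and a hydrogen. In `C[C:5]1=[CH:8]C1` the ring has three members. C5 carries the methyl group, C8 carries a hydrogen, and a methylene group joins them. The product `C[C@:5]12C[C@H:8]1[C@H:6](F)[C:3]2=O` keeps this ring and fuses a four-membered ring with a keto group onto it. For that, C3-C5 forms and C6-C8 forms. C6-C3 drops to a single bond, and C5-C8 drops to a single bond.

From the structures alone, the forecaster reasoned that C3 would be the reactive site of its molecule and that the ring double bond would attack it through C5. It mistakenly thought the methyl group should steady the positive character that would develop on bonding at C5 (that character would fall on C8, which carries no methyl), so that C3-C5 was expected to change ahead of C6-C8. The forecaster pictured a single transition state and no intermediate, so the path should run in one stage. The forecaster judged the transition state to be central, since only one of the new bonds would be well developed there. For the barrier, the forecaster argued that the three-membered ring should react readily, that the methyl group should help the attack and that the fluorine should sharpen C3. It reasoned that bending the fluorinated partner would cost something and that the product ring system would not be relaxed throughout.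

Now the calculation. Two conventions come before the numbers: the level is B3LYP-D3(BJ)/def2-SVP in the gas phase and the energies are given in electronic energy, unless something else is named; a barrier is counted from the complex of the two partners. Further, by bond order is meant the Wiberg bond order in the IAO basis.

Look at the distances between the four reacting carbons near the reactant end of the path: at 2% of the stretch of the path in which the bonds change the electronic energy at B3LYP-D3(BJ)/def2-SVP in the gas phase is 3.5 kcal/mol above the complex of the two partners, with C6-C8 at 2.89 Å (bond order 0.02), C3-C5 at 2.33 Å (0.13). What to look at next is the top of the profile. The climb comes out as a barrier of 9.5 kcal/mol in electronic energy above the complex of the two partners at B3LYP-D3(BJ)/def2-SVP in the gas phase. A single-point energy on the same geometries gives a barrier of 12.7 kcal/mol in electronic energy above the complex of the two partners at ωB97M-V/def2-TZVP//B3LYP-D3(BJ)/def2-SVP in the gas phase. On the height, the blind forecast of 14.0 kcal/mol for the barrier in electronic energy above the complex of the two partners at B3LYP-D3(BJ)/def2-SVP in the gas phase came out 4.5 kcal/mol too high.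

Where on the path does this top lie? The blind forecast that the transition state would be central does not hold: judged by how far the bond changes have come, the transition state is early.

Do the new bonds change together or one after the other? As for the sequence, the forecast that C3-C5 would change before C6-C8 along the path holds: along the path C3-C5 changes before C6-C8. The forecast that the path would run in one stage holds: the path runs in one stage.

What remains is the product end, where both ring-closing contacts can be read again: at 100% of the stretch of the path in which the bonds change the electronic energy at B3LYP-D3(BJ)/def2-SVP in the gas phase is 39.8 kcal/mol below the complex of the two partners, with C6-C8 at 1.54 Å (bond order 0.97), C3-C5 at 1.55 Å (0.90).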